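Trifluoromethyl groups, a furyl ring and a bridging oxygen stand on or next to the reacting atoms of `FC(F)(F)[C:1]1=[C:5](C(F)(F)F)[C@:2]2(c3ccco3)O[C@H:4]1[CH:7]=[CH:6]2>>FC(F)(F)[C:1]#[C:5]C(F)(F)F.c1coc(-[c:2]2o[cH:4][cH:7][cH:6]2)c1`. As drawn, from left to right, this step is a retro-Diels-Alder loss of an alkyne from a 7-oxanorbornadiene to a furan.

In the reactant, C1 and C5 are joined by a double bond, and each of these two carbons bears one trifluoromethyl group. C2 and C4 are the two bridgehead carbons, and the bridging oxygen is bonded to both of them. C2 carries the furyl substituent, attached through the ring carbon next to the furyl oxygen, and it bears no hydrogen; C4 bears one hydrogen. C6 and C7, each with one hydrogen, form the other double bond of the skeleton, with C6 bonded to C2 and C7 bonded to C4. C5 is bonded to C2, and C1 is bonded to C4. The skeleton contains a six-membered carbocycle through C1, C5, C2, C6, C7 and C4, and two five-membered rings that share the bridging oxygen, one containing C1 and C5, the other containing C6 and C7.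

Two bonds break, C2-C5 and C4-C1, and these are the links between the bridgeheads and the carbons that carry the trifluoromethyl groups. C1-C5 rises to a triple bond. C2-C6 rises to a double bond, C7-C4 rises to a double bond, and C6-C7 drops to a single bond. The alkyne `FC(F)(F)C#CC(F)(F)F` has a trifluoromethyl group at each end of its new triple bond, and the bifuran `c1coc(-[c:2]2[cH:6][cH:7][cH:4]o2)c1` has a new furan ring that holds the former bridging oxygen, joined to the furyl substituent by a single bond at C2.

Electronic energies in the gas phase, barriers from the reactant at its lowest located minimum; both levels on geometries from B3LYP-D3(BJ)/def2-SVP. Between B3LYP-D3(BJ)/def2-SVP and B3LYP-D3(BJ)/def2-TZVP this step's barrier moves by -2.5 kcal/mol: from 27.8 kcal/mol to 25.3 kcal/mol. Of its class 193 steps are computed alike: for them that move has a median of -1.6 kcal/mol, and eight of ten lie between -2.4 kcal/mol and -1.2 kcal/mol: this step lies under the lower end of that span. For a next step of this class computed alike: add the class's median to the barrier at B3LYP-D3(BJ)/def2-SVP and allow for 0.8 kcal/mol: in eight of ten or more of these steps the sum lay that near the barrier at B3LYP-D3(BJ)/def2-TZVP. This step's own sum, 26.2 kcal/mol, misses its barrier at B3LYP-D3(BJ)/def2-TZVP by 0.9 kcal/mol: more than the allowance; without the median added the miss is 2.5 kcal/mol; this step is one of the 193 steps counted. On the same geometries the more reliable ωB97M-V/def2-TZVP gives this step a barrier of 35.5 kcal/mol.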